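Study note on one step, drawing first: `COC[N:6]=[N+:3]=[N-:9].COC[C:7]#[CH:1]>>COC[n:6]1[n:3][n:9][cH:1][c:7]1COC`.

The forecaster thought that the groups on these two molecules would be mild. It reasoned that the methoxymethyl group on N6 would be only weakly withdrawing and would leave the azide's reactivity almost untouched. The forecaster assumed that the methoxymethyl group on C7 could not conjugate with the triple bond. That group should work through induction and should mainly take up room at C7. The forecaster reasoned that the regiochemistry would bring the two groups together at one forming bond, N6-C7. Their meeting there should lengthen N6-C7 at the transition state. The forecaster expected N9-C1 to be the shorter of the two, with the terminal nitrogen N9 leaning in toward the exposed terminal carbon C1. It guessed a separate length for each bond. The forecaster pictured both bonds at a comparable stage, and it pictured the transition state as central on the path. The forecaster judged that an unactivated azide and an unactivated alkyne would get no help from their substituents, and it guessed one figure for the barrier above the complex of the two partners.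

Now the molecules themselves. The step drawn here, read from left to right, is a 1,3-dipolar cycloaddition of an azide to an alkyne. Partner A is `COC[N:6]=[N+:3]=[N-:9]`, which bears N3, N6 and N9, and partner B is `[CH:1]#[C:7]COC`, which bears C1 and C7.

Reading the drawing once more, atom by atom: N6 carries the methoxymethyl group and is bonded to N3, and N3 is bonded to the terminal N9. N3 bears the formal positive charge and N9 the formal negative one. In the other molecule, C7 carries the methoxymethyl group and C1 carries a hydrogen. Across the arrow, N6 ends up bonded to C7 and N9 ends up bonded to C1. Two bonds form, N6-C7 and N9-C1. The product is drawn with a five-membered ring.

What does the path look like? The path has a single stage.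

Now the geometry at the top of the climb. The optimised structure has an N6-C7 distance of 2.19 Å at the transition state. The forecast of 2.32 Å for N6-C7 was 0.13 Å too long, which counts as a hit. For the other forming bond, the same structure has an N9-C1 distance of 2.15 Å. The forecast of 2.18 Å for N9-C1 was 0.03 Å too long, which counts as a hit. For comparison, the path closes with an N6-C7 distance of 1.37 Å at the product end of the path and an N9-C1 distance of 1.36 Å.

A convention before going on: the bond orders are of Wiberg's kind, in the IAO basis and the charges are IAO charges, at B3LYP-D3(BJ)/def2-SVP. The two new bonds stand at an N6-C7 bond order of 0.26 at the transition state and an N9-C1 bond order of 0.32. Inside the partners, the calculation has an N3-N9 bond order of 2.11 and a C7-C1 bond order of 2.54. Put as progress, N6-C7 has made 21% of its change in bond order, and N9-C1 has made 23% of its change in bond order. The matching figure for the pair is a synchronicity of 0.95 at the transition state. At the transition state, N9-C1 and N6-C7 are about equally far along. The two forming bonds have made 22% of their change in bond order on average at the transition state. The blind forecast that the transition state would be central does not hold: this is an early transition state.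

How much charge moves? For the substituted nitrogen, the path opens with N6 with a charge of -0.33 e at the reactant end of the path and moves on to N6 with a charge of -0.23 e at the transition state. For the terminal nitrogen, the same reading gives N9 with a charge of -0.19 e at the reactant end of the path and N9 with a charge of -0.16 e at the transition state. The balance between the molecules is a net charge of -0.01 e on partner A at the transition state against a net charge of 0.01 e on partner B at the transition state.

How do the frontier orbitals of the separate molecules line up? Partner A has the HOMO of partner A at -7.3 eV at B3LYP-D3(BJ)/def2-SVP and the LUMO of partner A at -0.8 eV at B3LYP-D3(BJ)/def2-SVP. Partner B has the HOMO of partner B at -7.4 eV at B3LYP-D3(BJ)/def2-SVP and the LUMO of partner B at 0.6 eV at B3LYP-D3(BJ)/def2-SVP. Across the pair, the gap from the HOMO of partner B to the LUMO of partner A at B3LYP-D3(BJ)/def2-SVP, 6.5 eV, is smaller than the gap from the HOMO of partner A to the LUMO of partner B at B3LYP-D3(BJ)/def2-SVP, 7.9 eV.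

On to the energies, with the convention noted down first. Here the level is ωB97M-V/def2-TZVP//B3LYP-D3(BJ)/def2-SVP in the gas phase, energies are told in electronic energy with zero-point energy and a barrier is measured from the complex of the two partners, save where something else is named.

What does it cost to bring the two molecules into shape? Partner A asks for 18.5 kcal/mol of electronic energy to distort partner A into its transition-state shape at B3LYP-D3(BJ)/def2-SVP in the gas phase. Partner B asks for 7.8 kcal/mol of electronic energy to distort partner B into its transition-state shape at B3LYP-D3(BJ)/def2-SVP in the gas phase. Against these stands an electronic interaction energy of -15.9 kcal/mol between the two distorted partners at the transition state at B3LYP-D3(BJ)/def2-SVP in the gas phase. The 18.5 kcal/mol of electronic energy to distort partner A, the 7.8 kcal/mol of electronic energy to distort partner B and the electronic interaction energy of -15.9 kcal/mol between them add up to the barrier of 10.4 kcal/mol in electronic energy above the separated molecules at B3LYP-D3(BJ)/def2-SVP in the gas phase.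

For the whole step, from one end to the other, the calculation has a reaction energy of -64.8 kcal/mol at ωB97M-V/def2-TZVP//B3LYP-D3(BJ)/def2-SVP in the gas phase, in electronic energy with zero-point energy, between the minima at the two ends of the path. The climb itself comes out as a barrier of 22.4 kcal/mol at ωB97M-V/def2-TZVP//B3LYP-D3(BJ)/def2-SVP in the gas phase, in electronic energy with zero-point energy, above the complex of the two partners. The blind forecast of 26.5 kcal/mol for the barrier in electronic energy with zero-point energy above the complex of the two partners at ωB97M-V/def2-TZVP//B3LYP-D3(BJ)/def2-SVP in the gas phase was 4.1 kcal/mol too high.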